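At the reactant end of the path all bonds stand as drawn on the left of `CCO[C:3]1=[C:4](C(=O)OC)[CH2:2][S:8](=O)(=O)[CH2:9]1>>CCO[C:3]([C:4](C(=O)OC)=[CH2:2])=[CH2:9].O=[S:8]=O`. The step drawn here, read from left to right, is a cheletropic loss of sulfur dioxide from a 3-sulfolene to a diene. The reactant is a single five-membered ring, closed by the atoms C3, C4, C2, S8 and C9. Within this ring C3 and C4 are the two doubly bonded carbons, while C2 and C9 are methylene carbons, each with two hydrogen atoms. C2 is joined to C4 and to S8; C9 is joined to C3 and to S8. S8 stands between the two methylene carbons and also carries two oxygen atoms, each doubly bonded to it. The ring is unsymmetrical as drawn. C3 bears an ethoxy group through its oxygen atom, and C4 bears a methyl ester group through the carbonyl carbon of the ester. Neither C3 nor C4 carries a hydrogen atom. C2 lies next to the carbon with the ester group, and C9 lies next to the carbon with the ethoxy group. Neither C2 nor C9 carries any group beyond its two hydrogen atoms.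

Two bonds break in this step: C2-S8 and C9-S8, the two carbon-sulfur bonds of the ring. No pair of atoms that starts unbonded ends up bonded. Three carbon-carbon bonds change their order as drawn: C2-C4 rises to a double bond, C3-C9 rises to a double bond, and C4-C3 drops to a single bond. With C2-S8 and C9-S8 broken, the ring is open. On the product side C2, C4, C3 and C9 form an open chain of four carbons, with a double bond at each end and a single bond in the middle. C2 and C9 are the terminal carbons of this diene, each still with its two hydrogen atoms. The ethoxy group stays on C3 and the ester group stays on C4, so the two groups stand on the neighbouring inner carbons of the chain. No bond within either group changes as drawn. S8 leaves with its two oxygen atoms and is bonded to no carbon in the second product. One molecule enters the step and two leave it.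

Energies are electronic, at B3LYP-D3(BJ)/def2-SVP in the gas phase, counted from the minimum at the reactant end of the path; how far a bond has come means the share made of its change in Wiberg bond order between the path's two ends. This step's barrier is 19.3 kcal/mol and its reaction energy 0.0 kcal/mol. The saddle point has C2-S8 at 2.45 Å (bond order 0.29) and C9-S8 at 2.09 Å (bond order 0.49). 50%: so far, on the mean, the two breaking bonds have come at the saddle point; over 408 steps of the class, computed alike, the median is 54%, and the middle eight tenths run from 50% to 58%: this step lies at the lower edge of that span, within a point of its end. These steps split at their median reaction energy, +1.1 kcal/mol: the half with the lower reaction energies has its saddle points at a median of 54%, the other half at 55%: within a point of each other: in this class the two halves do not part; this step is of the half with the lower reaction energies. Its class beside two others computed alike, in the order of their median reaction energies; each gives that median and the median of how far the bonds have come at the saddle points: a Diels-Alder reaction, 3,848 steps: -34.9 kcal/mol, 35%; a 6 pi electrocyclic ring closure, 174 steps: -22.7 kcal/mol, 40%; this step's class, 408 steps: +1.1 kcal/mol, 54%. A next step of this step's class has 4 points to allow for around the class's median: eight of ten or more of its steps keep within that. On the same geometries the more reliable ωB97M-V/def2-TZVP gives this step a barrier of 33.4 kcal/mol and a reaction energy of +13.0 kcal/mol. At ωB97M-V/def2-TZVP the median reaction energy for this step's class would be about +14 kcal/mol in place of +1.1 kcal/mol.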